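Look at the ring before anything else. The starting molecule is `O=c1cc[nH]cn1`, with labels `O=c1c[cH:2][nH:9]cn1`. It is a six-membered ring holding two nitrogens and one carbonyl group. C2 is a ring carbon that carries the hydrogen H2. Its ring neighbour on one side is N9, a nitrogen that already bears a hydrogen of its own. On the other side of C2 stands a ring carbon, and that carbon is joined to the carbonyl carbon. The product is drawn as `O=C1C=[C-:2][NH2+:9]C=N1`. What has to happen? C2-H2 breaks and N9-H2 forms. H2 moves from one atom to its direct neighbour, so the reacting atoms C2, H2 and N9 make up a ring of three atoms at the transition state. In the drawn product N9 holds two hydrogens and a positive formal charge, while C2 holds a negative one.

What would you expect from the drawings alone? A forecaster who saw only the structures tried this. The forecaster reasoned that no outside acid or base could relay the hydrogen, so H2 would have to bridge C2 and N9 in a tight three-centre arrangement with poor bonding on both sides. It reasoned that the bond from C2 to H2 should be strong and that the charge-separated product should be costly to reach. The forecaster concluded that the barrier should be that of a hard reaction. It expected a transition state close to the product side. The forecaster thought that the bond to carbon would be given up before the bond to nitrogen reached its final length. It expected one continuous hydrogen transfer.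

Now walk along the path. Two conventions come before the numbers: the level is B3LYP-D3(BJ)/def2-SVP in the gas phase and the energies are given in electronic energy, unless something else is named; a barrier is counted from the minimum at the reactant end of the path. Also, by bond order is meant the Wiberg bond order in the IAO basis.

Where does H2 stand once it has left its resting place on carbon? Watch its two distances: at 31% of the stretch of the path in which the bonds change the electronic energy at B3LYP-D3(BJ)/def2-SVP in the gas phase is 94.2 kcal/mol above the minimum at the reactant end of the path, with N9-H2 at 1.35 Å (bond order 0.23), C2-H2 at 1.26 Å (0.67).

What should you look at next? Keep your eye on the same two bonds and on the energy at the top of the path, where the calculation finds that at 56% of that stretch the energy is 105.0 kcal/mol, with N9-H2 at 1.17 Å (bond order 0.53), C2-H2 at 1.42 Å (0.34).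

How high is the climb, then? The calculation gives a 105.0 kcal/mol barrier in electronic energy above the minimum at the reactant end of the path at B3LYP-D3(BJ)/def2-SVP in the gas phase. Energies recomputed on the same geometries give a 102.3 kcal/mol barrier in electronic energy above the minimum at the reactant end of the path at ωB97M-V/def2-TZVP//B3LYP-D3(BJ)/def2-SVP in the gas phase. On the height, the blind forecast of 72.0 kcal/mol for the barrier in electronic energy above the minimum at the reactant end of the path at B3LYP-D3(BJ)/def2-SVP in the gas phase came out 33.0 kcal/mol too low.

Where does the top lie among the bond changes? On that point, the blind forecast that the transition state would be late holds: judged by how far the bond changes have come, the transition state is late.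

Does the transfer pause anywhere? On the form of the path, the forecast that the path would run in one stage holds: the path runs in one stage.

And the sequence of the two bonds? Here the forecast that C2-H2 would change before N9-H2 along the path stays open: the calculation does not settle it.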